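`[Rh+2:4]<-1<-2<-3<-4([O:2]C(C(C)(C)C)=[O:1])(<-[cH-]5[cH]4[cH]1[cH]3[cH]52)<-[n:6]1c(c(C#N)c(=O)n(c1SC)C)-c1[cH:3]cco1`

How high is the barrier when rhodium takes this furan carbon? Here is the step, with the furan attached to the pyrimidinone ring beside N6: `[Rh+2:4]<-1<-2<-3<-4([O:2]C(C(C)(C)C)=[O:1])(<-[cH-]5[cH]4[cH]1[cH]3[cH]52)<-[n:6]1c(c(C#N)c(=O)n(c1SC)C)-c1[cH:3]cco1>>[Rh+2:4]<-1<-2<-3<-4<-5(<-[O:2]=C(C(C)(C)C)[OH:1])(<-[cH]6[cH-]1[cH]4[cH]2[cH]36)[c:3]1c(occ1)-c1c(c(n(C)c([n:6]51)SC)=O)C#N`. The drawing shows a metalation of an aromatic carbon by rhodium, with the proton passed to a bound carboxylate. The pyrimidinone carries a nitrile, a carbonyl, a methylthio group and a methyl on nitrogen, and C3 is the furan carbon next to the join between the rings. Behind both geometries and energies stands OrbMol v2, a neural network potential. An arrow in the drawing marks a ligand atom that lends electrons to the metal, and neighbouring carbons with arrows are held side-on as one unit. The ligands on Rh4 at the start include cyclopentadienyl and pivalate. At the start C3 touches Rh4, although the drawing gives no bond. By the drawing, Rh4-C3 and H3-O1 form, and C3-H3 breaks. After the step, a new ring runs through Rh4, C3, N6 and the two carbons between them, and the pivalic acid stays on Rh4 through O2. The whole bears one positive charge overall, with no counterion. The start is the form with one carboxylate arm free, and the cost of reaching it from the chelate is not counted. A forecaster then worked from the drawing, the kind of step and a note on the starting form, with no number in hand.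

The forecaster took the metal for a cationic, electron-poor rhodium centre, held by the cyclopentadienyl ring, the pivalate oxygen O2 and the ring nitrogen N6, with the free oxygen O1 as a strong internal base, strengthened by the electron-releasing tert-butyl group. It reasoned that a start already organised, with C3 leaning toward Rh4, needed little reorganisation, and it looked for a modest barrier. It judged the C3-H3 bond fairly acidic, helped by the electron-poor pyrimidinone whose nitrile and carbonyl groups pull density away, and it saw those same groups weaken N6 as a donor and leave the metal hungrier for electrons. It counted the unsubstituted cyclopentadienyl ring as adding little crowding, and it charged a small penalty for the wide exterior angles of the furan, which strain the new metal ring. For the end it weighed the new Rh4-C3 bond and the new oxygen-hydrogen bond against the broken carbon-hydrogen bond and the lost anionic carboxylate donor, with the acid still held through O2, and it settled on a slightly downhill step. At the transition state it pictured the metal-carbon bond as nearly formed and the proton transfer as fairly central, still early to middling on the carbon side.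

OrbMol v2 imitates ωB97M-V/def2-TZVPD; a small network taught at this level on like steps corrected the electronic energies. The electronic energies contain no zero-point energy, and a hydrogen moves in this step. Gas-phase electronic energy is meant, counted from the first minimum. The computation shows a saddle point 9.3 kcal/mol above the start and a barrier of 20.3 kcal/mol for the way back. The path began from one initial conformer. On the barrier the forecaster said 11.0 kcal/mol, which is 1.7 kcal/mol too high. The step ends 11.0 kcal/mol below its start. On end minus start the forecaster offered -3.0 kcal/mol, which is 8.0 kcal/mol too high. The atoms in play come next. Rh4-C3 is 2.50 Å before the step, 2.20 Å at the transition state and 2.01 Å after the step. The guess for Rh4-C3 in the transition state, 2.18 Å, proved 0.02 Å too short. Before the step C3-H3 is 1.08 Å, at the saddle point 1.27 Å. On C3-H3 at the saddle the forecaster gave 1.34 Å, which is 0.07 Å too long. At the saddle point H3-O1 is 1.37 Å, after the step 0.98 Å. The angle C3-H3-O1 is 171° at the transition state. At the transition state Rh4-N6 comes to 2.15 Å; it is 2.13 Å before the step and 2.15 Å after the step. Rh4-O2 is 2.04 Å before the step, 2.07 Å in the transition state and 2.13 Å after the step. At the transition state the angle N6-Rh4-C3 is 80°, after the step 78°.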